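In the anion `CC(C)O[CH2:9][C:1](=[O:4])[N-:3][Br:2]`, the nitrogen N3 bears the formal negative charge and has two neighbours, the bromine Br2 and the carbonyl carbon C1. C1 holds the oxygen O4 by a double bond and is also bonded to the methylene carbon C9. C9 in turn carries an ether oxygen, and that oxygen bears an isopropyl group; neither of these takes part in the bonds that change as drawn. The reaction as drawn is `CC(C)O[CH2:9][C:1](=[O:4])[N-:3][Br:2]>>CC(C)O[CH2:9][N:3]=[C:1]=[O:4].[Br-:2]`. As drawn, from left to right, this step is a Hofmann rearrangement of an N-haloamide anion to an isocyanate and a halide ion.

On the right of the arrow, C9 stands on N3, N3 is doubly bonded to C1, C1 is doubly bonded to O4, and Br2 stands alone as the anion that now bears the negative charge. Comparing the two sides, C9-N3 forms, C9-C1 breaks and N3-Br2 breaks, and C1-N3 rises to a double bond. So one bond forms and two break, and each of these three involves C9 or N3. The drawing leaves open how these changes are spaced and what energy they cost.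

For what comes next, unless something else is named, an energy here is an electronic energy at B3LYP-D3(BJ)/ma-def2-SVP (with p functions on hydrogen) in a conductor-like polarizable continuum model of water, and a barrier is counted from the minimum at the reactant end of the path; the geometries were optimised in that medium too. Also, by bond order is meant the Wiberg bond order in the IAO basis. In the calculation, the path runs in one stage. The bonds to read along that path are C9-N3, C9-C1 and N3-Br2: at 26% of the stretch of the path in which the bonds change the electronic energy at B3LYP-D3(BJ)/ma-def2-SVP (with p functions on hydrogen) in a conductor-like polarizable continuum model of water is 10.9 kcal/mol above the minimum at the reactant end of the path, with C9-N3 at 2.26 Å (bond order 0.10), C9-C1 at 1.66 Å (0.72), N3-Br2 at 2.40 Å (0.57).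

Where does the transition state lie? The transition state comes at 36% of the stretch of the path in which the bonds change, and judged by how far the bond changes have come, the transition state is early. The climb to it comes out as a barrier in electronic energy above the minimum at the reactant end of the path at B3LYP-D3(BJ)/ma-def2-SVP (with p functions on hydrogen) in a conductor-like polarizable continuum model of water that comes to 12.5 kcal/mol. Beside that figure stands a barrier in electronic energy above the minimum at the reactant end of the path at ωB97M-V/def2-TZVP//B3LYP-D3(BJ)/ma-def2-SVP (with p functions on hydrogen) in a conductor-like polarizable continuum model of water that comes to 17.6 kcal/mol.

How do the three bonds stand against each other at the transition state? N3-Br2 is further along than C9-C1 at the transition state, and at the transition state, C9-N3 is less advanced than C9-C1. Do the bonds change together or one after the other? Along the path N3-Br2 changes before C9-N3, and along the path C9-C1 changes before C9-N3. At what point of the path is each of the three bonds half changed? N3-Br2 is half changed at 31% of the stretch of the path in which the bonds change, C9-C1 is half changed at 42% of that stretch, and C9-N3 is half changed at 67% of that stretch.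

Then the new bond C9-N3 is the one to look at: at 98% of the stretch of the path in which the bonds change the electronic energy at B3LYP-D3(BJ)/ma-def2-SVP (with p functions on hydrogen) in a conductor-like polarizable continuum model of water is 27.2 kcal/mol below the minimum at the reactant end of the path, with C9-N3 at 1.53 Å (bond order 0.85), C9-C1 at 2.14 Å (0.05), N3-Br2 at 3.20 Å (0.01). At 98% of that stretch the path is not yet at its end: the energy there lies 17.9 kcal/mol above the minimum at the product end of the path. For the whole step the calculation gives a reaction energy in electronic energy between the minima at the two ends of the path at B3LYP-D3(BJ)/ma-def2-SVP (with p functions on hydrogen) in a conductor-like polarizable continuum model of water that comes to -45.1 kcal/mol.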